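Which bonds change in the step below, how far apart do two kinds of calculation stand on its barrier, and what is to be allowed for on a next step of its kind? In `[H]/N=[CH:6]\[N+:9](=[C:5](C)C)[CH-:2]C>>[H]/N=[CH:6]\[CH:2](C)[N:9]=[C:5](C)C`, the reacting carbon C2 bears one hydrogen, a methyl group and a formal negative charge; its neighbour N9 bears a formal positive charge; C5, also bonded to N9, bears two methyl groups; and C6 bears one hydrogen and a double bond to a nitrogen that carries a hydrogen of its own. A carbon-carbon bond forms and a carbon-nitrogen bond breaks: this step and the other members of its class, steps that start from one molecule, taken from a public data set and computed anew, share this pattern of bonds. Of a structure only the changing bonds, and which of them have an atom in common, decide on membership; 10 non-hydrogen atoms is the largest member's size. The reactant is one neutral molecule with two opposite formal charges on neighbouring atoms, and N9 is bonded to all three of C2, C5 and C6. The new bond joins C2 to C6, and C6-N9 breaks. C6, with its hydrogen and its imine nitrogen, passes from N9 to C2. At the saddle point C2, C6 and N9 form a three-membered ring, and C5 lies outside it. The product carries no formal charges: C2 now bears C6, N9, a hydrogen and the methyl group, and N9 is bonded only to C2 and C5. Gas phase, electronic energies, barriers from the minimum at the reactant end of the path; the geometries come from B3LYP-D3(BJ)/def2-SVP. +0.4 kcal/mol: by so much this step's barrier moves from M06-2X/def2-TZVP, 19.4 kcal/mol, to ωB97M-V/def2-TZVP, 19.8 kcal/mol. The 155 steps of its class computed alike show -0.4 kcal/mol in the median for that change, eight of ten between -1.3 kcal/mol and +1.2 kcal/mol: this step lies inside that span. In the median the class hardly moves, by -0.4 kcal/mol: what matters is the allowance; take the barrier at M06-2X/def2-TZVP of a next step computed alike and add the median of its class; the barrier at ωB97M-V/def2-TZVP should lie within 1.6 kcal/mol of that: it held in eight of ten or more of these steps. If nothing is added, this step's barrier at M06-2X/def2-TZVP is 0.4 kcal/mol off the one at ωB97M-V/def2-TZVP; adding the median gives 19.0 kcal/mol and leaves 0.8 kcal/mol: within the allowance; on this step the median added makes the miss larger, not smaller. This step is one of the 155 steps counted.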